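What sits on the reacting atoms? The drawing answers that without any calculation: `C[S@:6](=[O:9])[S:1][CH2:5]c1ccc(C(F)(F)F)cc1>>C[S:6][OH:9].FC(F)(F)c1ccc([CH:5]=[S:1])cc1`. On the left, S6 carries a methyl group and O9, and it is bonded to S1. S1 is bonded to C5, and C5 carries H5 and a benzene ring with a trifluoromethyl group on the ring carbon opposite. On the right, the former H5 stands on O9, and the sulfur S1 remains with C5 in the other product. Which bonds must change? H5-O9 forms, H5-C5 breaks and S1-S6 breaks. C5-S1 rises to a double bond, and S6-O9 drops to a single bond. As drawn, from left to right, this step is a syn elimination of a thiosulfinate over five centres, giving a thiocarbonyl compound and a sulfenic acid.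

At the saddle point the reacting atoms form a ring of five atoms: H5, O9, S6, S1 and C5. That saddle point and the minima on both sides were optimised at B3LYP-D3(BJ)/def2-SVP in the gas phase, and each other level here is a single point on those structures. Two things remain open. How high is the barrier, and how far does the number differ from level to level?

For the energies, unless something else is named, an energy here is an electronic energy at B3LYP-D3(BJ)/def2-SVP in the gas phase, and a barrier is counted from the reactant at its lowest located minimum. The calculation arrives at a 14.9 kcal/mol barrier in electronic energy above the reactant at its lowest located minimum at B3LYP-D3(BJ)/def2-SVP in the gas phase. The two sides of the step are separated by a reaction energy of 14.0 kcal/mol in electronic energy between the separate, relaxed molecules of the two sides at B3LYP-D3(BJ)/def2-SVP in the gas phase.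

What, then, does B3LYP/6-31G(d) give on these structures? On those geometries the result is a 17.9 kcal/mol barrier in electronic energy above the reactant at its lowest located minimum at B3LYP/6-31G(d)//B3LYP-D3(BJ)/def2-SVP in the gas phase. Going from B3LYP-D3(BJ)/def2-SVP to B3LYP/6-31G(d)//B3LYP-D3(BJ)/def2-SVP, in electronic energy in the gas phase, raises the barrier, counted from the reactant at its lowest located minimum, by 3.0 kcal/mol. For the two sides, the figure is a reaction energy of 7.7 kcal/mol in electronic energy between the separate, relaxed molecules of the two sides at B3LYP/6-31G(d)//B3LYP-D3(BJ)/def2-SVP in the gas phase.

Now keep the basis set and exchange the functional: what comes from M06-2X/6-31G(d)? On the same geometries the calculation yields a 20.3 kcal/mol barrier in electronic energy above the reactant at its lowest located minimum at M06-2X/6-31G(d)//B3LYP-D3(BJ)/def2-SVP in the gas phase. Going from B3LYP-D3(BJ)/def2-SVP to M06-2X/6-31G(d)//B3LYP-D3(BJ)/def2-SVP, in electronic energy in the gas phase, raises the barrier, counted from the reactant at its lowest located minimum, by 5.4 kcal/mol. The two sides now stand apart by a reaction energy of 12.1 kcal/mol in electronic energy between the separate, relaxed molecules of the two sides at M06-2X/6-31G(d)//B3LYP-D3(BJ)/def2-SVP in the gas phase.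

One question remains: what happens when this functional stays and the basis set is exchanged, as in M06-2X/def2-TZVP? The answer for the saddle point is a 23.4 kcal/mol barrier in electronic energy above the reactant at its lowest located minimum at M06-2X/def2-TZVP//B3LYP-D3(BJ)/def2-SVP in the gas phase. The two sides come out with a reaction energy of 18.1 kcal/mol in electronic energy between the separate, relaxed molecules of the two sides at M06-2X/def2-TZVP//B3LYP-D3(BJ)/def2-SVP in the gas phase. Going from B3LYP-D3(BJ)/def2-SVP to M06-2X/def2-TZVP//B3LYP-D3(BJ)/def2-SVP, in electronic energy in the gas phase, raises the barrier, counted from the reactant at its lowest located minimum, by 8.5 kcal/mol.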